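`C/[N:4]=[N+:9](\C)[N-:3]c1cccc(Cl)c1.FC(F)(F)[C:1]#[CH:2]`

Look at one position in this series: N3, the nitrogen that carries the negative charge as drawn. Six groups are tried there: 3-chlorophenyl, 4-fluorophenyl, phenyl, 4-bromophenyl, pentafluorophenyl and 3-fluorophenyl. The rest of both molecules is common to all six.

What is the reaction? Take the 3-chlorophenyl member: `C/[N:4]=[N+:9](\C)[N-:3]c1cccc(Cl)c1.FC(F)(F)[C:1]#[CH:2]>>C[N:4]1[N:9](C)[N:3](c2cccc(Cl)c2)[CH:2]=[C:1]1C(F)(F)F`. The chain of three nitrogens runs from N4 through N9 to N3, with a methyl group on N4 and another on N9. Its partner is `[CH:2]#[C:1]C(F)(F)F`, in which C1 bears the trifluoromethyl group and C2 bears a hydrogen.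

Which bonds form? Two: N4-C1 and N3-C2. At the transition state the reacting atoms form a ring of five atoms: N4, N9, N3, C2 and C1. N4-N9 drops to a single bond. C1-C2 drops to a double bond.

Where does the variation sit? On the benzene ring attached to N3, and N3 is one of the reacting atoms. You can sort the groups into four kinds as drawn. Phenyl has no halogen. 3-chlorophenyl and 3-fluorophenyl each have one halogen, with one ring carbon between its carbon and the carbon bound to N3. 4-fluorophenyl and 4-bromophenyl each have one halogen on the ring carbon opposite the carbon bound to N3. Pentafluorophenyl, as in `C/[N:4]=[N+:9](\C)[N-:3]c1c(F)c(F)c(F)c(F)c1F`, has a fluorine on all five remaining ring carbons, two of them next to the carbon bound to N3.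

So two questions are open. How high is the barrier for each member, and what else changes from member to member?

What follows is electronic energy at ωB97M-V/def2-TZVP on geometries from B3LYP-D3(BJ)/def2-SVP in the gas phase wherever nothing else is named, with each barrier counted from the separated molecules. Begin with a pair that has its halogen in different places on the ring. The barrier in electronic energy above the separated molecules at ωB97M-V/def2-TZVP//B3LYP-D3(BJ)/def2-SVP in the gas phase for the 3-chlorophenyl member, 10.6 kcal/mol, and that for the 4-fluorophenyl member, 10.9 kcal/mol, are about the same. What of phenyl and 4-bromophenyl? The barrier in electronic energy above the separated molecules at ωB97M-V/def2-TZVP//B3LYP-D3(BJ)/def2-SVP in the gas phase for the phenyl member, 10.4 kcal/mol, and that for the 4-bromophenyl member, 10.9 kcal/mol, are about the same. And pentafluorophenyl, set beside 3-fluorophenyl? The barrier in electronic energy above the separated molecules at ωB97M-V/def2-TZVP//B3LYP-D3(BJ)/def2-SVP in the gas phase for the pentafluorophenyl member, 11.8 kcal/mol, is higher than that for the 3-fluorophenyl member, 10.4 kcal/mol. Across all six, the calculation gives a range of 1.4 kcal/mol between the lowest and the highest value of the barrier in electronic energy above the separated molecules at ωB97M-V/def2-TZVP//B3LYP-D3(BJ)/def2-SVP in the gas phase in the series.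

Now take the other quantities one at a time, beginning with the new bond at the atom that bears the group. How long is N3-C2 at the transition state? In rising order of the length of N3-C2 at the transition state: the 4-fluorophenyl member, 2.14 Å, and the 3-chlorophenyl member, 2.15 Å, and the 3-fluorophenyl member, 2.15 Å, and the 4-bromophenyl member, 2.15 Å, and the phenyl member, 2.15 Å, about the same; the pentafluorophenyl member, 2.19 Å.

How far have the two new bonds come? By bond order is meant the Wiberg bond order in the IAO basis, by charge the IAO charge, at B3LYP-D3(BJ)/def2-SVP. The transition state is early in all six members. Look at phenyl. At the transition state of the phenyl member, N4-C1 and N3-C2 are about equally far along. What share of the way has each bond covered? N4-C1 has covered 32% of the way to its product bond order at the transition state of the phenyl member, and N3-C2 has covered 32% of the way to its product bond order. Now turn to pentafluorophenyl. N4-C1 has covered 36% of the way to its product bond order at the transition state of the pentafluorophenyl member, and N3-C2 has covered 29% of the way to its product bond order.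

What about the charge on N4 in these two members? The calculation assigns a charge of -0.21 e on N4 at the transition state of the phenyl member and a charge of -0.19 e on N4 at the transition state of the pentafluorophenyl member.

Finally, what does the whole step release in these same two cases? For the first, the calculation has a reaction energy for the phenyl member of -64.0 kcal/mol in electronic energy between the separate, relaxed molecules of the two sides at ωB97M-V/def2-TZVP//B3LYP-D3(BJ)/def2-SVP in the gas phase. Beside it stands a reaction energy for the pentafluorophenyl member of -57.3 kcal/mol in electronic energy between the separate, relaxed molecules of the two sides at ωB97M-V/def2-TZVP//B3LYP-D3(BJ)/def2-SVP in the gas phase.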